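`N#Cc1ccc([CH2:3][C:8](=[O:2])[N-:6][Cl:1])cc1`

Three bonds are at stake in this case: C3-N6 has to form, while C3-C8 and N6-Cl1 have to break, and the reaction as drawn is `N#Cc1ccc([CH2:3][C:8](=[O:2])[N-:6][Cl:1])cc1>>N#Cc1ccc([CH2:3][N:6]=[C:8]=[O:2])cc1.[Cl-:1]`. As drawn, from left to right, this step is a Hofmann rearrangement of an N-haloamide anion to an isocyanate and a halide ion. The starting anion is `N#Cc1ccc([CH2:3][C:8](=[O:2])[N-:6][Cl:1])cc1`. Its nitrogen N6 carries the formal negative charge and is bound to two atoms, the chlorine Cl1 and the carbonyl carbon C8, whose oxygen is O2. The methylene carbon C3 stands between C8 and the benzene ring, and that ring also bears a cyano group, drawn alike on both sides. On the right-hand side C3 is bound to N6 instead of C8, in `N#Cc1ccc([CH2:3][N:6]=[C:8]=[O:2])cc1`, and Cl1 stands alone as `[Cl-:1]`. C8 keeps N6 and O2, and C8-N6 rises to a double bond, so C8 carries two double bonds, one to N6 and one to O2. Read off the drawing, C3 has to change partner from C8 to N6, and N6 has to give up Cl1 in the same step.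

The drawing holds the atoms alone; heights and timing belong to the calculation, and its conventions come in here. Unless something else is named, an energy here is an electronic energy at B3LYP-D3(BJ)/ma-def2-SVP (with p functions on hydrogen) in a conductor-like polarizable continuum model of water, and a barrier is counted from the minimum at the reactant end of the path; the geometries were optimised in that medium too. The bond orders are of Wiberg's kind, in the IAO basis and the charges are IAO charges. In the calculation, the path runs in one stage.

The atoms to watch on the climb are C3 with its two partners and N6 with Cl1: at 25% of the stretch of the path in which the bonds change the electronic energy at B3LYP-D3(BJ)/ma-def2-SVP (with p functions on hydrogen) in a conductor-like polarizable continuum model of water is 12.6 kcal/mol above the minimum at the reactant end of the path, with C3-N6 at 2.20 Å (bond order 0.13), C3-C8 at 1.66 Å (0.73), N6-Cl1 at 2.29 Å (0.56).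

Where does the transition state lie? The transition state lies at 37% of the stretch of the path in which the bonds change. How high does the path stand there? The calculation gives a barrier of 15.0 kcal/mol in electronic energy above the minimum at the reactant end of the path at B3LYP-D3(BJ)/ma-def2-SVP (with p functions on hydrogen) in a conductor-like polarizable continuum model of water. Next to it stands a barrier of 22.5 kcal/mol in electronic energy above the minimum at the reactant end of the path at ωB97M-V/def2-TZVP//B3LYP-D3(BJ)/ma-def2-SVP (with p functions on hydrogen) in a conductor-like polarizable continuum model of water. How far have the bond changes come at that point? Judged by how far the bond changes have come at the transition state, 44% on average (under 40% early, over 60% late), the transition state is central; the per cent of the stretch says where it lies on the way, which is another measure. How does N6-Cl1 stand against the two bonds at C3 there? At the transition state, N6-Cl1 is further along than C3-N6, and at the transition state, N6-Cl1 is further along than C3-C8.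

Do the bonds change together or one after the other? Along the path N6-Cl1 changes before C3-N6. Bond by bond, N6-Cl1 reaches half of its change at 30% of the stretch of the path in which the bonds change, C3-C8 reaches half of its change at 42% of that stretch and C3-N6 reaches half of its change at 56% of that stretch.

C3-C8 and C3-N6 are the bonds to read on the descent: at 50% of the stretch of the path in which the bonds change the electronic energy at B3LYP-D3(BJ)/ma-def2-SVP (with p functions on hydrogen) in a conductor-like polarizable continuum model of water is 11.7 kcal/mol above the minimum at the reactant end of the path, with C3-N6 at 2.02 Å (bond order 0.41), C3-C8 at 1.89 Å (0.35), N6-Cl1 at 2.57 Å (0.13). At 50% of that stretch the path is not yet at its end: the energy there lies 53.7 kcal/mol above the minimum at the product end of the path. For the whole step the calculation finds a reaction energy in electronic energy between the minima at the two ends of the path at B3LYP-D3(BJ)/ma-def2-SVP (with p functions on hydrogen) in a conductor-like polarizable continuum model of water that comes to -42.0 kcal/mol. With the geometries unchanged, a better level, ωB97M-V/def2-TZVP, gives this step a reaction energy of -34.9 kcal/mol.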